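The forecaster thought first of six atoms in one cyclic array. Those atoms stand in this drawing: `CO[C:2]([O:4][C@@H:9](c1ccccc1Cl)[CH:5]=[CH2:8])=[CH2:7]>>CO[C:2](=[O:4])[CH2:7][CH2:8]/[CH:5]=[CH:9]\c1ccccc1Cl`. As drawn, from left to right, this step is a Claisen-type [3,3]-sigmatropic rearrangement of an allyl vinyl or allyl aryl ether, sulfide or amine.

What does the drawing itself settle? O4 links C2 to C9. C2 carries the methoxy group and the methylene end C7. C9 carries the ortho-chlorophenyl group and the vinyl group, with C5 bonded to C9 and C8 at the end. C7, C2, O4, C9, C5 and C8 form a chain of six atoms. C7-C8 forms and O4-C9 breaks. C2-O4 rises to a double bond, C9-C5 rises to a double bond, C7-C2 drops to a single bond and C5-C8 drops to a single bond. The drawing leaves open how high the barrier stands and what the transition state looks like.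

The forecaster reasoned that the methoxy group on C2 would push electron density into C7 and into the forming carbonyl. That push should lower the barrier relative to a plain allyl vinyl ether. It should also make the transition state looser and more dissociative in the breaking bond. The forecaster expected the ortho-chlorophenyl group to stabilize positive or radical character at C9 as O4-C9 stretched. That group should also conjugate with the emerging C9-C5 double bond, so bond breaking should run well ahead of bond making. The forecaster expected the oxygen-carbon bond to be quite elongated at the transition state, and it expected the carbon-carbon bond to be still long. On the forming-bond coordinate the structure should therefore sit early. The forecaster expected the ortho chlorine to add a little to the barrier, and it judged that the barrier would still stay below that of the plain ether.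

What has to be known before an energy can mean anything? Its terms. The level is PBE0-D3(BJ)/def2-SVP//B3LYP-D3(BJ)/def2-SVP in the gas phase, the energies are given in electronic energy and a barrier is counted from the reactant at its lowest located minimum, unless something else is named. This step's numbers are for its chair transition state. The two ends of the path stand apart by a reaction energy of -39.5 kcal/mol at PBE0-D3(BJ)/def2-SVP//B3LYP-D3(BJ)/def2-SVP in the gas phase, in electronic energy, between the reactant and the product, each at its lowest located minimum. How high is the pass between them? The calculation finds a 23.6 kcal/mol barrier at PBE0-D3(BJ)/def2-SVP//B3LYP-D3(BJ)/def2-SVP in the gas phase, in electronic energy, above the reactant at its lowest located minimum. The blind forecast of 25.0 kcal/mol for the barrier in electronic energy above the reactant at its lowest located minimum at PBE0-D3(BJ)/def2-SVP//B3LYP-D3(BJ)/def2-SVP in the gas phase was 1.4 kcal/mol too high, which counts as a hit.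

A barrier is one number, and it names no atom. The next thing to know is where the atoms stand at the top of that climb. The breaking bond is the one to ask about now. The path opens with O4-C9 measuring 1.46 Å at the reactant end of the path, and the saddle point has O4-C9 measuring 1.87 Å at the transition state. The forecast of 2.05 Å for O4-C9 was 0.18 Å too long. Then the forming bond. The path closes with C7-C8 measuring 1.54 Å at the product end of the path, and the saddle point has C7-C8 measuring 2.60 Å at the transition state. The forecast of 2.30 Å for C7-C8 was 0.30 Å too short.

A distance leaves open how much of a bond remains, and that has to be asked separately. Bond orders are Wiberg bond orders in the IAO basis and charges are IAO charges, at B3LYP-D3(BJ)/def2-SVP. The forming and breaking bonds stand at a C7-C8 bond order of 0.19 at the transition state and an O4-C9 bond order of 0.47. What of the bonds around them? The optimised structure has a C2-O4 bond order of 1.30 and a C9-C5 bond order of 1.23. Beside these stand a C7-C2 bond order of 1.52 and a C5-C8 bond order of 1.70. And the charge on the oxygen? The path opens with -0.36 e on O4 at the reactant end of the path, and the saddle point has -0.44 e on O4 at the transition state.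

How far has each changing bond come on its own scale? C7-C8 stands at 19% of its change in bond order, and O4-C9 stands at 47% of its change in bond order. The two forming and breaking bonds have made 33% of their change in bond order on average. The same structure has a synchronicity of 0.57 at the transition state. The blind forecast that the transition state would be early holds: this is an early transition state.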